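Two carbon-carbon bonds form in this step and two double bonds are drawn as single bonds afterwards: `C/[CH:4]=[C:6]1\C[C:1](=[C:8]=O)O1>>C[CH:4]1[C:8](=O)[C:1]23C[C:6]21O3`. The reactant `C/[CH:4]=[C:6]1\C[C:1](=[C:8]=O)O1` is a four-membered ring made of one oxygen, one methylene carbon and the two carbons C1 and C6, both of which are bonded to the ring oxygen. Each of these two carbons carries a double bond that leaves the ring. C6 is joined to C4, the carbon that bears a hydrogen and a methyl group. C1 is joined to C8, the central carbon of a ketene unit, which ends in oxygen. In the product `C[CH:4]1[C:8](=O)[C:1]23C[C:6]21O3` the bond C1-C6 forms across the ring, and the bond C4-C8 forms between the two outer carbons. C1-C8 drops to a single bond, and C6-C4 drops to a single bond. C8 is a carbonyl carbon on both sides of the arrow, in the ketene unit on the left and in a ketone on the right. In the product C1, C8, C4 and C6 are joined in a carbocycle.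

How far has each of the four bonds come at the transition state?

In the order reactant end of the path, transition state, product end, the bonds that change have these Wiberg orders (IAO basis, at B3LYP-D3(BJ)/def2-SVP): C1-C6 0.02, 0.21, 0.78; C4-C8 0.01, 0.39, 0.96; C1-C8 1.67, 1.05, 0.91; C6-C4 1.82, 1.25, 0.93.

Of the two new bonds, one links the ketene carbon to the methyl-bearing alkene carbon, and the other links the two carbons next to the ring oxygen. Which of them has come further? In the calculation, of the bonds that form or break, C4-C8, which forms, has come furthest at the transition state, 41% of its change in bond order, and C1-C6, which forms, least, 25%. The motion across the saddle point can be asked the same question, and here the transition state has a single imaginary frequency of 595i cm-1; of the stretching of the two forming bonds in that mode C4-C8 makes up the largest share, 90%.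

What do the four carbons bear along the path?

In e, and in the order reactant end of the path, transition state, product end, the labelled atoms bear these IAO charges, at B3LYP-D3(BJ)/def2-SVP: C1 0.00, -0.15, 0.06; C8 0.37, 0.41, 0.36; C4 -0.20, -0.24, -0.16; C6 0.21, 0.31, 0.16.

C1 and C6 are the two oxygen-bound ring carbons, the ends of the bond across the ring. For these two atoms the computed charges show that C1 is more negative at the transition state than at either end of the path: by 0.15 e than at the reactant end, by 0.21 e than at the product end; C6 is more positive at the transition state than at either end of the path: by 0.10 e than at the reactant end, by 0.15 e than at the product end. Over the whole set of four carbons, taken together, the labelled atoms bear more charge, whatever its sign, at the transition state than at either end of the path.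

How high is the climb to this four-atom ring of reacting carbons? The calculation gives a barrier of 61.1 kcal/mol in electronic energy above the minimum at the reactant end of the path at ωB97M-V/def2-TZVP//B3LYP-D3(BJ)/def2-SVP in the gas phase.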